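`C[Si](C)(C)c1cccc[c:9]1[O:6][C:4](C)=[S:2]`

Note to self for later. C9-S2 has to form and C9-O6 has to break. The reaction as drawn: `C[Si](C)(C)c1cccc[c:9]1[O:6][C:4](C)=[S:2]>>C[Si](C)(C)c1cccc[c:9]1[S:2][C:4](C)=[O:6]`.

The step drawn here, read from left to right, is a 1,3 shift of an aryl group from oxygen to sulfur in O-aryl thiono compounds.

Reading the drawing: C9 is the ring carbon that holds O6 on the left, and the ring carbon next to it carries the trimethylsilyl group. The ring has six members on both sides of the arrow. C4 carries a methyl group and stays bonded to both O6 and S2. On the left the double bond joins C4 and S2; on the right it joins C4 and O6. So O6-C4 rises to a double bond and C4-S2 drops to a single bond. Counting neighbours helps: S2 starts with one, C4, and ends with two, C4 and C9. O6 starts with two, C4 and C9, and ends with one, C4. Nothing else changes in the drawing, and the methyl groups on C4 and on silicon stay where they are.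

What I want from this path: how high the barrier is, where the transition state lies, and what the step is worth in energy.

Conventions, so I can trust these numbers when I come back to them. What follows is electronic energy at B3LYP-D3(BJ)/def2-SVP in the gas phase, with each barrier counted from the minimum at the reactant end of the path, wherever nothing else is named. The bond orders are of Wiberg's kind, in the IAO basis and the charges are IAO charges.

Where do S2 and O6 stand relative to C9 near the start of the stretch? Once 3% of the stretch of the path in which the bonds change lies behind, the electronic energy at B3LYP-D3(BJ)/def2-SVP in the gas phase has come to 17.3 kcal/mol above the minimum at the reactant end of the path; C9-S2 measures 2.61 Å (bond order 0.07), C9-O6 measures 1.49 Å (0.87).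

Where does the transition state lie? 48% of the stretch of the path in which the bonds change lies before the transition state.

And how far have the bond changes come there? Judged by how far the bond changes have come at the transition state, 53% on average (under 40% early, over 60% late), the transition state is central; the per cent of the stretch says where it lies on the way, which is another measure.

How high is that saddle point? The computed climb is a barrier that comes to 40.6 kcal/mol above the minimum at the reactant end of the path, in electronic energy at B3LYP-D3(BJ)/def2-SVP in the gas phase. Right beside it stands a barrier that comes to 43.2 kcal/mol above the minimum at the reactant end of the path, in electronic energy at ωB97M-V/def2-TZVP//B3LYP-D3(BJ)/def2-SVP in the gas phase.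

Worth keeping for later: the path runs in one stage.

What do C9-S2 and C9-O6 look like on the other side of the transition state? Once 73% of the stretch of the path in which the bonds change lies behind, the electronic energy at B3LYP-D3(BJ)/def2-SVP in the gas phase has come to 31.3 kcal/mol above the minimum at the reactant end of the path; C9-S2 measures 2.18 Å (bond order 0.80), C9-O6 measures 2.13 Å (0.12).

From the point at 73% of that stretch the energy has 41.4 kcal/mol yet to fall to the minimum at the product end of the path. The calculation gives a reaction energy of -10.1 kcal/mol between the minima at the two ends of the path, in electronic energy at B3LYP-D3(BJ)/def2-SVP in the gas phase.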